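`C[N:8]1[CH:1]=[C:9](C2CCCC2)[C:6](=O)[C:2]1=[O:4]`

Look first at what is drawn. N8 carries a methyl group and sits in a five-membered ring with C1, C9, C6 and C2. C9 carries a cyclopentyl group, C1 carries one hydrogen, and C2 and C6 are neighbouring carbonyl carbons. The reaction as drawn is `C[N:8]1[CH:1]=[C:9](C2CCCC2)[C:6](=O)[C:2]1=[O:4]>>C/[N:8]=[CH:1]/[C:9](C1CCCC1)=[C:6]=O.[C-:2]#[O+:4]`. The step drawn here, read from left to right, is a loss of carbon monoxide from a pyrrole-2,3-dione to an imidoylketene. Two bonds break, N8-C2 and C2-C6, and C2 leaves with O4 as carbon monoxide. In the remaining chain, N8-C1 rises to a double bond, C9-C1 drops to a single bond and C6-C9 rises to a double bond; in the departing carbon monoxide, C2-O4 rises to a triple bond.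

A sceptic asks what those structures alone would lead one to expect. The forecaster reasoned that C2-C6 would be the weak bond, with a carbonyl carbon at each end. It reasoned that N8-C2 would be strengthened by donation from the nitrogen lone pair. The forecaster expected C2-C6 to stretch at the start, and it expected N8-C2 to give way only once C2-C6 was largely broken. The forecaster concluded that the path would run in two stages. It judged that the single transition state would be central. The forecaster assumed that conjugation gained along the way would ease the cost of breaking that weak bond.

Each of those claims needs testing against the calculation, where the level is B3LYP-D3(BJ)/def2-SVP in the gas phase, the energies are given in electronic energy and a barrier is counted from the minimum at the reactant end of the path, unless something else is named. The bond orders are of Wiberg's kind, in the IAO basis.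

Where do N8-C2 and C2-C6 stand on the climb? 24% of the way along the stretch of the path in which the bonds change, the electronic energy at B3LYP-D3(BJ)/def2-SVP in the gas phase lies 30.2 kcal/mol above the minimum at the reactant end of the path; N8-C2 measures 1.66 Å (bond order 0.79), C2-C6 measures 1.86 Å (0.67). Do these two bonds go one after the other? The blind forecast that C2-C6 would change before N8-C2 along the path stays open: the calculation does not settle it. Where on the stretch does the transition state lie? 56% of the stretch of the path in which the bonds change lies before the transition state. The blind forecast that the transition state would be central does not hold: judged by how far the bond changes have come at the transition state, 72% on average (under 40% early, over 60% late), the transition state is late; the per cent of the stretch says where it lies on the way, which is another measure.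

How high is the pass over which C2 must leave? The calculation gives a 45.2 kcal/mol barrier above the minimum at the reactant end of the path, in electronic energy at ωB97M-V/def2-TZVP//B3LYP-D3(BJ)/def2-SVP in the gas phase. The path itself has a 46.6 kcal/mol barrier above the minimum at the reactant end of the path, in electronic energy at B3LYP-D3(BJ)/def2-SVP in the gas phase. The blind forecast of 31.0 kcal/mol for the barrier in electronic energy above the minimum at the reactant end of the path at B3LYP-D3(BJ)/def2-SVP in the gas phase lies 15.6 kcal/mol under the calculated value.

And past the transition state, what remains of N8-C2 and C2-C6? 99% of the way along the stretch of the path in which the bonds change, the electronic energy at B3LYP-D3(BJ)/def2-SVP in the gas phase lies 42.5 kcal/mol above the minimum at the reactant end of the path; N8-C2 measures 2.54 Å (bond order 0.10), C2-C6 measures 2.74 Å (0.04). The path goes on beyond the point at 99% of that stretch: the energy there is still 4.9 kcal/mol above the minimum at the product end of the path. The step carries a reaction energy that comes to 37.6 kcal/mol between the minima at the two ends of the path, in electronic energy at B3LYP-D3(BJ)/def2-SVP in the gas phase. How many stages does the path have? The blind forecast that the path would run in two stages does not hold: the path runs in one stage. With the geometries unchanged, a better level, ωB97M-V/def2-TZVP, gives this step a reaction energy of +29.3 kcal/mol.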